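The first thought on seeing the structures goes to the ring on the left of `CC(=O)O[C:9]1=[CH:2][CH2:3][C:1](=O)[O:7][C@H:6]1C>>CC(=O)O/[C:9]([CH:2]=[CH2:3])=[CH:6]/C.O=[C:1]=[O:7]`. The step drawn here, read from left to right, is a retro-hetero-Diels-Alder loss of carbon dioxide from a 3,6-dihydro-2-pyranone to a diene. The ring on the left has six members. Within it, C9 carries the acetoxy group, C6 carries a methyl group and C1 is a carbonyl carbon. C3-C1 and C6-O7 break, which opens the ring and releases C1 with O7 and its carbonyl oxygen as carbon dioxide. C3-C2 and C9-C6 rise to double bonds, C2-C9 drops to a single bond, and O7-C1 rises to a double bond. The remaining chain of C3, C2, C9 and C6 is the diene, still bearing the acetoxy group on C9 and the methyl group on C6.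

The forecaster reasoned that C3-C1 and C6-O7 would break in a single motion. It reasoned that six electrons would move around the ring, and it concluded that the process would be allowed thermally. The forecaster thought that loss of carbon dioxide from such a ring would need strong heating. It expected the acetoxy group to lower the barrier slightly, and it expected the gain in entropy to help the free energy. The forecaster judged the height of the barrier on those grounds. It pictured a central transition state between the ring and the fragments. Both breaking bonds should be stretched there beyond bonding distance, and they should reach comparable lengths.

The calculation takes up the energy first. Unless something else is named, an energy here is a free energy (low modes after Grimme, 1 atm) at ωB97X-D/def2-SVP on geometries from B3LYP-D3(BJ)/def2-SVP in the gas phase, and a barrier is counted from the minimum at the reactant end of the path. The climb comes out as a barrier of 46.4 kcal/mol in free energy (low modes after Grimme, 1 atm) above the minimum at the reactant end of the path at ωB97X-D/def2-SVP//B3LYP-D3(BJ)/def2-SVP in the gas phase. The blind forecast of 33.0 kcal/mol for the barrier in free energy (low modes after Grimme, 1 atm) above the minimum at the reactant end of the path at ωB97X-D/def2-SVP//B3LYP-D3(BJ)/def2-SVP in the gas phase came out 13.4 kcal/mol too low. Across the whole step the calculation arrives at a reaction energy in free energy (low modes after Grimme, 1 atm) between the minima at the two ends of the path at ωB97X-D/def2-SVP//B3LYP-D3(BJ)/def2-SVP in the gas phase that comes to -1.3 kcal/mol.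

The two breaking bonds come next, one at a time. The carbon-carbon bond of the ring starts with a C3-C1 distance of 1.53 Å at the reactant end of the path. The stretched bond stands at a C3-C1 distance of 1.79 Å at the transition state. The forecast of 2.30 Å for C3-C1 came out 0.51 Å too long. For the carbon-oxygen bond of the ring the optimised structures give a C6-O7 distance of 1.45 Å at the reactant end of the path. The stretched bond stands at a C6-O7 distance of 2.26 Å at the transition state. The forecast of 2.15 Å for C6-O7 came out 0.11 Å too short, which counts as a hit.

Lengths describe only part of the change, and the electron count around the ring remains to be seen. Charges are IAO charges and bond orders are Wiberg bond orders in the IAO basis, at B3LYP-D3(BJ)/def2-SVP. The two breaking bonds carry a C3-C1 bond order of 0.59 at the transition state and a C6-O7 bond order of 0.23. Along the chain of the diene stand a C3-C2 bond order of 1.30 and a C9-C6 bond order of 1.38. The central link of that chain has a C2-C9 bond order of 1.42, and the departing carbon dioxide has an O7-C1 bond order of 1.54. On O7 the calculation records a charge of -0.34 e on O7 at the reactant end of the path, set against a charge of -0.45 e on O7 at the transition state. C1 shows a charge of 0.52 e on C1 at the reactant end of the path, set against a charge of 0.54 e on C1 at the transition state.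

The remaining question is how far the two bonds have come. C3-C1 has made 38% of its change in bond order. C6-O7 has made 75% of its change in bond order. Along the path C3-C1 lags behind C6-O7, and the path has a single stage. The two breaking bonds have made 56% of their change in bond order on average at the transition state. The blind forecast that the transition state would be central holds: the saddle point is central.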